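Start with the groups on the reacting atoms in `O=[C:1]=[C:3](c1ccco1)/[CH:2]=[CH:8]\[CH:4]=[CH2:5]>>O=[C:1]1[CH2:5][CH:4]=[CH:8][CH:2]=[C:3]1c1ccco1`. The step drawn here, read from left to right, is a six-electron ring closure of a dienylketene to a cyclohexa-2,4-dienone. On the left, C1 is the ketene carbon: it carries the oxygen, has a double bond to C3 and bears no hydrogen. C3 bears a furyl group, joined through the furan carbon next to the ring oxygen, and it also has a single bond to C2. The chain of C2, C8, C4 and C5 has two double bonds, C2-C8 and C4-C5, with the single bond C8-C4 between them. That chain ends at C5, a methylene carbon with two hydrogens. The C2-C8 double bond is drawn cis, with C3 and C4 on the same side. On the right stands a six-membered carbon ring with a ketone at C1, flanked by the ring methylene C5 and the furyl-bearing C3. C1-C5 is the new bond, and it closes the ring. No pair of atoms joined on the left comes apart on the right. C1-C3 drops to a single bond, as do C2-C8 and C4-C5. C3-C2 rises to a double bond, and C8-C4 rises to a double bond. Reaction energies are differences between the reactant and the product, each at its lowest located minimum; the geometries come from B3LYP-D3(BJ)/def2-SVP and stay the same at both levels; all energies are electronic energies in the gas phase. The reaction energy of this step is -30.0 kcal/mol at M06-2X/def2-TZVP, -31.4 kcal/mol at ωB97M-V/def2-TZVP; that is a shift of -1.4 kcal/mol. Over 127 counted steps of this class, the median shift is -2.3 kcal/mol, with eight of ten between -3.1 kcal/mol and -1.8 kcal/mol; among those counted, this step lies over that span. On a further step of the class, take 2.3 kcal/mol off the value at M06-2X/def2-TZVP, and the result estimates that step's reaction energy at ωB97M-V/def2-TZVP; 0.8 kcal/mol is the margin (how far that span reaches from its median); it is the shift's spread that the margin measures: how near either level comes to the true value is another matter. This step by the rule: -30.0 kcal/mol less 2.3 kcal/mol comes to -32.3 kcal/mol; the calculation at ωB97M-V/def2-TZVP has -31.4 kcal/mol; the two values lie 0.9 kcal/mol apart, outside the margin.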